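I start with the drawing: `CC(=O)c1cc[c:1]([O:3][C:2](C)=[S:4])cc1>>CC(=O)c1cc[c:1]([S:4][C:2](C)=[O:3])cc1`. I fix the groups. C1 is a ring carbon, and the acetyl group sits para to it on the same ring. In the reactant C1 carries O3. O3 is joined to C2, and C2 bears a methyl group and a double bond to S4. The methyl group stays on C2 and the acetyl group stays on the ring, untouched by the drawn change.

The step drawn here, read from left to right, is a 1,3 shift of an aryl group from oxygen to sulfur in O-aryl thiono compounds.

Now I list what has to change. C1-S4 forms. C1-O3 breaks. O3-C2 rises to a double bond. C2-S4 drops to a single bond. That is my inventory, and I move on to the questions. How long are C1-S4 and C1-O3 at the saddle point? How far has each come? Where between reactant and product does that point lie? Is there one barrier on the way, or an intermediate?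

I go to the saddle point. The calculation locates it with a single imaginary frequency of 573i cm-1. Its geometry has C1-S4 at 2.26 Å and C1-O3 at 1.84 Å at the transition state. I need the two ends for reference, and I take C1-O3 measuring 1.39 Å at the reactant end of the path and C1-S4 measuring 1.78 Å at the product end of the path.

Next I want a second measure of progress, the bond order. By bond order is meant the Wiberg bond order in the IAO basis, by charge the IAO charge, at B3LYP-D3(BJ)/def2-SVP. At the saddle point I find a bond order of 0.56 for C1-S4 at the transition state and a bond order of 0.45 for C1-O3. C1-S4 stands at 54% of its change in bond order. C1-O3 stands at 53% of its change in bond order. I turn to the remaining pair of bonds around C2, with a bond order of 1.48 for O3-C2 and a bond order of 1.38 for C2-S4.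

Now I place the point on the path. The two forming and breaking bonds have made 53% of their change in bond order on average, and this is a central transition state. As for the intermediate, along the path the bonds change in one stage.

What happens to the charge on the two atoms that trade the aryl group? The calculation has S4 with a charge of -0.13 e at the reactant end of the path and S4 with a charge of -0.01 e at the transition state. On the other side I note O3 with a charge of -0.28 e at the reactant end of the path and O3 with a charge of -0.34 e at the transition state.

That settles the structure, and I turn to the energy. The level is PBE0-D3(BJ)/def2-TZVP//B3LYP-D3(BJ)/def2-SVP in the gas phase, the energies are given in electronic energy with zero-point energy and a barrier is counted from the reactant at its lowest located minimum, unless something else is named. How high is the climb? It comes out as a 36.7 kcal/mol barrier above the reactant at its lowest located minimum, in electronic energy with zero-point energy at PBE0-D3(BJ)/def2-TZVP//B3LYP-D3(BJ)/def2-SVP in the gas phase. Where does the step end? It ends with a reaction energy of -13.7 kcal/mol between the reactant and the product, each at its lowest located minimum, in electronic energy with zero-point energy at PBE0-D3(BJ)/def2-TZVP//B3LYP-D3(BJ)/def2-SVP in the gas phase.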